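Let us start at the whiteboard with the bonds that change, read off `C=[C:2]1O[CH:1]=[C:7]=[CH:3][C:6]1=C>>C=[C-:2]/[O+]=[CH:1]\[C:7]1=[CH:3][C:6]1=C`. The reactant is a six-membered ring holding one oxygen, an allene unit and two exocyclic methylene groups on neighbouring ring carbons. The product is an open chain drawn with an oxonium oxygen and a carbanion carbon, ending in a three-membered ring. C6-C7 forms and C2-C6 breaks.

In e, and in the order reactant end of the path, transition state, product end, the labelled atoms bear these IAO charges, at B3LYP-D3(BJ)/def2-SVP: C2 0.19, 0.07, 0.06; C6 -0.01, 0.05, 0.04; C7 -0.18, 0.02, -0.02; C1 0.08, -0.04, -0.03; C3 -0.12, -0.19, -0.12.

C2 is the ring carbon bonded to the oxygen and bearing one exocyclic methylene group, and C1 is the carbon on the other side of that oxygen, at one end of the allene; among the labelled atoms C2 and C1 have become more negative on the way to the transition state, by 0.12 e and 0.12 e, more than any other. C7 is the central carbon of the allene, joined to C1 and C3 in the drawing, and among the labelled atoms C7 has become more positive by 0.20 e on the way to the transition state, more than any other. By the transition state the larger part of the shift in charge on the labelled atoms has taken place.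

The Wiberg bond orders (IAO basis, at B3LYP-D3(BJ)/def2-SVP) of the bonds that change, again at the reactant end of the path, the transition state and the product end: C6-C7 0.02, 0.69, 0.99; C2-C6 1.02, 0.32, 0.00; C1-C7 1.78, 1.44, 1.29; C3-C7 1.84, 1.56, 1.51. Besides these, the bond between C1 and the oxygen goes from single to double in the drawing.

In the mode that belongs to the single imaginary frequency of 472i cm-1 at the transition state, C2-C6 has the largest share of the stretching of the two forming and breaking bonds: 73%. At C7, the carbon that becomes a corner of the three-membered ring, we write the following on the board: reactant end of the path, transition state, product end: in that order, the sum of the Wiberg orders of the changing bonds that end at one atom: C7 (C6-C7, C1-C7 and C3-C7): 3.64, 3.69, 3.79, the transition state's neither the lowest nor the highest of the three by as much as 0.10. For the opening of the oxygen ring and the closing of the small carbon ring in the same step, the calculation gives an 80.8 kcal/mol barrier in electronic energy above the minimum at the reactant end of the path at ωB97M-V/def2-TZVP//B3LYP-D3(BJ)/def2-SVP in the gas phase.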